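Four bonds have to change in `C[C:2](=O)[N:3](N)[CH2:5][OH:9]>>N[N:3]=[CH2:5].C[C:2](=O)[OH:9]`: C2-O9, N3-C2, C5-O9 and C5-N3. The steps of its class are taken from two public data sets and computed anew: those in which the same pattern of bonds between the same elements forms, breaks and changes in order.

The starting molecule, `C[C:2](=O)[N:3](N)[CH2:5][OH:9]`, is a neutral hydrazide of acetic acid. C2 is its carbonyl carbon: it carries a methyl group and a doubly bonded oxygen, and its third bond runs to N3. N3 has three single bonds, to C2, to C5 and to an amino nitrogen with two hydrogens. C5 is a methylene carbon standing between N3 and O9, and O9 is a hydroxyl oxygen with one hydrogen. Read along the drawing, the reacting atoms make a chain: C2, N3, C5, O9, with C2 and O9 at its two ends.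

The drawing asks O9 to move from C5 to C2. C5-O9 breaks, N3-C2 breaks, C2-O9 forms, and C5-N3 rises to a double bond. The hydrogen on O9 stays on O9 as drawn, and no hydrogen changes its atom anywhere in the step. The methyl group and the carbonyl oxygen stay on C2, and the amino nitrogen stays on N3. The reacting atoms C2, N3, C5 and O9 form a ring of four atoms at the saddle point, and each bond of that ring is one of the four that change.

Two neutral molecules come out. One is `[CH2:5]=[N:3]N`, the hydrazone of formaldehyde, with its new double bond between C5 and N3. The other is acetic acid, `C[C:2](=O)[OH:9]`, with a new carboxylic acid group at C2.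

Geometries from B3LYP-D3(BJ)/def2-SVP; on them electronic energies in the gas phase, barriers from the minimum at the reactant end of the path. 64.9 kcal/mol at M06-2X/def2-TZVP, 61.2 kcal/mol at ωB97M-V/def2-TZVP: this step's barrier moves by -3.7 kcal/mol between the two. Among the 143 steps of its class computed alike the median move is -3.2 kcal/mol; between -3.8 kcal/mol and -2.0 kcal/mol lie eight of ten: this step lies inside that span. For a next step of this class computed alike: add the class's median to the barrier at M06-2X/def2-TZVP and allow for 1.2 kcal/mol: in eight of ten or more of these steps the sum lay that near the barrier at ωB97M-V/def2-TZVP. For this step too the sum came within the allowance: 61.7 kcal/mol, 0.5 kcal/mol from its barrier at ωB97M-V/def2-TZVP; taken as it is, the barrier at M06-2X/def2-TZVP misses that at ωB97M-V/def2-TZVP by 3.7 kcal/mol; this step is itself among the 143 steps counted.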